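The bonds to be made and broken are named by the atom labels in `[CH3:9][OH:3].C/[N:2]=[CH:1]/c1cccc(OC(F)(F)F)c1>>[CH2:9]=[O:3].C[NH:2][CH2:1]c1cccc(OC(F)(F)F)c1`. The step drawn here, read from left to right, is an uncatalysed transfer of two hydrogens from an alcohol to an imine. Two bonds form, H9-C1 and H3-N2, and two break, H9-C9 and O3-H3. The alcohol is methanol, `[CH3:9][OH:3]`. Its carbon, C9, bears three hydrogens, one of which is named H9, and its oxygen, O3, bears H3. The imine is `C/[N:2]=[CH:1]/c1cccc(OC(F)(F)F)c1`. It has a double bond between C1 and N2. Beyond that bond, N2 bears a methyl group, while C1 bears one hydrogen and a six-membered aromatic ring. The ring carries a trifluoromethoxy group in the meta position relative to C1: an oxygen joined to the ring and to a carbon with three fluorine atoms. Four ring positions hold hydrogens. Neither the ring nor the trifluoromethoxy group has a bond on the list of changes, and all the species are drawn without formal charges. H9 passes from carbon to carbon: H9-C9 breaks and H9-C1 forms. H3 passes from oxygen to nitrogen: O3-H3 breaks and H3-N2 forms. With both hydrogens gone from the methanol side, C9-O3 rises to a double bond, and C1-N2 drops to a single bond. The products are formaldehyde, `[CH2:9]=[O:3]`, in which C9 bears two hydrogens and a double bond to O3, and the secondary amine `C[NH:2][CH2:1]c1cccc(OC(F)(F)F)c1`, in which C1 now bears two hydrogens and N2 bears the former H3 alongside its methyl group.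

Both barriers count from the separated molecules, at B3LYP-D3(BJ)/def2-SVP in the gas phase, with geometries and harmonic frequencies of that level; in this class two molecules meet at the saddle point. Vibrations keep half a quantum each even at absolute zero: the zero-point energy; its change on the way to the saddle point goes into the barrier. The barrier goes from 21.4 kcal/mol in electronic energy to 20.1 kcal/mol with zero-point energy: by -1.3 kcal/mol. 76 reactions of the class are counted: their median correction is -1.3 kcal/mol, and four of five run from -2.0 kcal/mol to -0.7 kcal/mol. Taking 1.3 kcal/mol off the electronic barrier of each of these reactions gave the one with zero-point energy to within 0.7 kcal/mol in at least four cases in five: the margin to keep. 21.4 kcal/mol less 1.3 kcal/mol leaves 20.1 kcal/mol; computed: 20.1 kcal/mol; the gap, 0.0 kcal/mol, lies inside the margin. With the geometries unchanged, a better level, ωB97M-V/def2-TZVP, gives this step an electronic barrier of 32.0 kcal/mol.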